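`CC[CH:4]=[C:8]=O.FC(F)(F)c1cccc([CH:6]=[O:9])c1`

What does the group on C4 do to the barrier and to the transition state when `O=Cc1cccc(C(F)(F)F)c1` closes a ring with a partner that carries this group on the carbon next to C8? The ethyl member runs as `CC[CH:4]=[C:8]=O.FC(F)(F)c1cccc([CH:6]=[O:9])c1>>CC[C@H:4]1[C:8](=O)[O:9][C@H:6]1c1cccc(C(F)(F)F)c1`. The fluoro member differs in one group and in nothing else: `O=[C:8]=[CH:4]F` stands in the place of `CC[CH:4]=[C:8]=O`, and the aldehyde with its trifluoromethyl-bearing benzene ring stays the same. In both members two bonds form, C4-C6 and C8-O9, while C4-C8 and C6-O9 each drop to a single bond. The product `CC[C@H:4]1[C:8](=O)[O:9][C@H:6]1c1cccc(C(F)(F)F)c1` holds a four-membered ring of three carbons and one oxygen, and `O=[C:8]1[O:9][C@@H:6](c2cccc(C(F)(F)F)c2)[C@H:4]1F` holds a ring of the same size. The changed group sits directly on C4, an atom that gains a bond, and C8, next to C4, also takes a new bond.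

The questions are these. How high is the barrier in each member? How far has C4-C6 come at each transition state, and what charge sits on C4 and on C8 there? Where does each step end?

Energies are given in electronic energy at ωB97M-V/def2-TZVP//B3LYP-D3(BJ)/def2-SVP in the gas phase, unless something else is named, and a barrier is counted from the complex of the two partners. In the calculation, going from the fluoro member to the ethyl member raises the barrier in electronic energy above the complex of the two partners at ωB97M-V/def2-TZVP//B3LYP-D3(BJ)/def2-SVP in the gas phase by 10.2 kcal/mol, from 17.9 kcal/mol to 28.1 kcal/mol.

Now the two transition states, one member beside the other. Bond orders are Wiberg bond orders in the IAO basis and charges are IAO charges, at B3LYP-D3(BJ)/def2-SVP. As for the place on the path, the transition state is early in both members. C4-C6 ends on the atom that carries the changed group, and this is the bond to look at now. For this bond, the share of its change in bond order that C4-C6 has made at the transition state of the fluoro member, 21%, is smaller than that at the transition state of the ethyl member, 27%. The other new bond, C8-O9, joins the neighbour of C4 to the oxygen of the aldehyde. The two members are about the same in the share of its change in bond order that C8-O9 has made, the charge on C6 and the charge on O9, all at the transition state.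

Then the two carbons of C4-C8, with their charges. On the atom that bears the group, the charge on C4 at the transition state of the fluoro member, -0.01 e, is more positive than that at the transition state of the ethyl member, -0.26 e. At its neighbour, the charge on C8 at the transition state of the ethyl member, 0.44 e, is more positive than that at the transition state of the fluoro member, 0.41 e.

Where does each step end? Each ends in the ring product, and the reaction energy in electronic energy between the minima at the two ends of the path at ωB97M-V/def2-TZVP//B3LYP-D3(BJ)/def2-SVP in the gas phase for the fluoro member, -36.4 kcal/mol, is lower than that for the ethyl member, -27.7 kcal/mol.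

A second pair of barriers closes the answer. The optimised structures give a 25.4 kcal/mol barrier in electronic energy above the complex of the two partners at B3LYP-D3(BJ)/def2-SVP in the gas phase for the ethyl member. Beside that stands a 14.8 kcal/mol barrier in electronic energy above the complex of the two partners at B3LYP-D3(BJ)/def2-SVP in the gas phase for the fluoro member.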